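I start with what is drawn. The first molecule is `C/[N+:2]([O-:5])=[N:8]/C(F)(F)F`. N2 carries a methyl group and a formal positive charge. O5 sits on N2 with a formal negative charge. N8 is double-bonded to N2 and carries the trifluoromethyl group. The second molecule is `CO[CH:3]=[CH2:7]`. C3 carries the methoxy group. C7 is a bare methylene end.

Now the fork. A ring of five atoms has to close, and I see two ways to join the ends. In one, N8-C3 forms and O5-C7 forms. That is the substituted carbon at nitrogen, and it gives `CO[C@@H:3]1[CH2:7][O:5][N:2](C)[N:8]1C(F)(F)F`. In the other, N8-C7 forms and O5-C3 forms. That is the substituted carbon at oxygen, and it gives `CO[C@H:3]1[CH2:7][N:8](C(F)(F)F)[N:2](C)[O:5]1`. Either way, N8-N2 drops to a single bond and C3-C7 drops to a single bond. Each way goes by two names, endo and exo. I have four paths from the same two molecules.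

What would one expect from the structures alone? The forecaster reasoned that the methoxy lone pair would make C7 the nucleophilic carbon and leave C3 able to accept charge. It reasoned that O5 would be the nucleophilic end and that the trifluoromethyl group would make N8 the electrophilic end. The forecaster argued that matching these ends would put C7 onto N8 and C3 onto O5. It expected this to keep the methoxy-bearing carbon away from the trifluoromethyl group. The forecaster judged that the substituted carbon at nitrogen paths would lie markedly higher. An endo methoxy group would meet repulsion from the methyl on N2 and from the oxide. The forecaster expected that exo would lie below endo in each pair.

Unless something else is named, an energy here is an electronic energy at ωB97M-V/def2-TZVP on geometries from B3LYP-D3(BJ)/def2-SVP in the gas phase, and a barrier is counted from the separated molecules. Now the barriers of the four paths: the blind forecast that the barriers would rise in the order the exo substituted carbon at oxygen path, the endo substituted carbon at oxygen path, the exo substituted carbon at nitrogen path and the endo substituted carbon at nitrogen path does not hold: in rising order of the barrier in electronic energy above the separated molecules at ωB97M-V/def2-TZVP//B3LYP-D3(BJ)/def2-SVP in the gas phase: the endo substituted carbon at oxygen path, 22.7 kcal/mol, and the endo substituted carbon at nitrogen path, 23.0 kcal/mol, and the exo substituted carbon at oxygen path, 23.3 kcal/mol, about the same; the exo substituted carbon at nitrogen path, 28.5 kcal/mol.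

I set the two endo paths side by side. The barrier in electronic energy above the separated molecules at ωB97M-V/def2-TZVP//B3LYP-D3(BJ)/def2-SVP in the gas phase of the endo substituted carbon at oxygen path and that of the endo substituted carbon at nitrogen path lie 0.3 kcal/mol apart, which counts as about the same. The endo substituted carbon at oxygen path and the endo substituted carbon at nitrogen path lie too close to name a winner. I commit to that and name nothing further. At oxygen, I put exo beside endo. The barrier in electronic energy above the separated molecules at ωB97M-V/def2-TZVP//B3LYP-D3(BJ)/def2-SVP in the gas phase of the endo substituted carbon at oxygen path and that of the exo substituted carbon at oxygen path lie 0.6 kcal/mol apart, which counts as about the same. One comparison remains, with the exo path at nitrogen: the barrier in electronic energy above the separated molecules at ωB97M-V/def2-TZVP//B3LYP-D3(BJ)/def2-SVP in the gas phase of the endo substituted carbon at oxygen path lies 5.8 kcal/mol below that of the exo substituted carbon at nitrogen path.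

Next I go inside the transition states. Where do the new bonds stand there? The bond orders are of Wiberg's kind, in the IAO basis and the charges are IAO charges, at B3LYP-D3(BJ)/def2-SVP. I begin with the endo substituted carbon at nitrogen path. N8-C3 stands at 37% of its change in bond order at the transition state of the endo substituted carbon at nitrogen path, and O5-C7 stands at 46% of its change in bond order. The transition state of the endo substituted carbon at nitrogen path is central. I turn to the exo substituted carbon at nitrogen path. N8-C3 stands at 36% of its change in bond order at the transition state of the exo substituted carbon at nitrogen path, and O5-C7 stands at 48% of its change in bond order. The transition state of the exo substituted carbon at nitrogen path is central.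

At oxygen the new bonds carry other labels. I take the endo substituted carbon at oxygen path. N8-C7 stands at 44% of its change in bond order at the transition state of the endo substituted carbon at oxygen path, and O5-C3 stands at 35% of its change in bond order. The transition state of the endo substituted carbon at oxygen path is early. Its exo partner comes next. N8-C7 stands at 43% of its change in bond order at the transition state of the exo substituted carbon at oxygen path, and O5-C3 stands at 34% of its change in bond order. The transition state of the exo substituted carbon at oxygen path is early.

Now the charges, starting with the two ends of the first molecule. In rising order of the charge on N8 at the transition state: the exo substituted carbon at nitrogen path, -0.33 e, and the endo substituted carbon at nitrogen path, -0.32 e, about the same; the exo substituted carbon at oxygen path, -0.26 e, and the endo substituted carbon at oxygen path, -0.25 e, about the same. In rising order of the charge on O5 at the transition state: the exo substituted carbon at oxygen path, -0.43 e, and the endo substituted carbon at oxygen path, -0.42 e, about the same; the endo substituted carbon at nitrogen path, -0.34 e, and the exo substituted carbon at nitrogen path, -0.34 e, about the same. What about the carbons? On the endo substituted carbon at nitrogen path I read C3 with a charge of 0.08 e at the transition state of the endo substituted carbon at nitrogen path and C7 with a charge of -0.23 e. On the endo substituted carbon at oxygen path I read C3 with a charge of 0.12 e at the transition state of the endo substituted carbon at oxygen path and C7 with a charge of -0.30 e.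

Last, I look past the transition states to the closed rings. There are two products, one for each way of joining the ends. In rising order of the reaction energy in electronic energy between the separate, relaxed molecules of the two sides at ωB97M-V/def2-TZVP//B3LYP-D3(BJ)/def2-SVP in the gas phase: the endo substituted carbon at oxygen path, -30.6 kcal/mol, and the exo substituted carbon at oxygen path, -30.6 kcal/mol, about the same; the endo substituted carbon at nitrogen path, -26.8 kcal/mol, and the exo substituted carbon at nitrogen path, -26.8 kcal/mol, about the same.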